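How high a barrier do we face when the trifluoromethyl radical meets this alkene? Let us write the step on the board: `N(C(C[C:6](C(=O)NCc1cc(F)ccc1F)=[CH2:4])=O)Cc1c(ccc(c1)F)F.[C:7](F)(F)F>>c1cc(F)cc(c1F)CNC(C[C:6]([CH2:4][C:7](F)(F)F)C(NCc1c(ccc(F)c1)F)=O)=O`.

As drawn, the step is an addition of a carbon radical at the methylene end of an alkene that bears a carbonyl group.

We read the drawing first. C4 is the methylene carbon, bonded to C6 and two hydrogens. C6 bears the carbonyl group of an amide and a methylene group that runs on to a second amide. Each amide nitrogen carries a difluorobenzyl group. C7 is the radical carbon, with three fluorines on it. One new bond is drawn, C4-C7, and nothing breaks. C4-C6 falls to a single bond. In the product, C6 is the carbon with three bonds, the radical centre.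

What, then, do we ask of the transition state? How long is the forming bond there, and how much has the double bond stretched? We find C4-C7 of length 2.53 Å at the saddle, with C4-C6 at 1.34 Å at the saddle. For comparison, the drawn double bond of the alkene has a C4-C6 separation of 1.33 Å in the path's first minimum. For the new bond and the former double bond we have C4-C7 at 1.51 Å at the path's end and C4-C6 measuring 1.49 Å at the path's product end.

Now the energy. How high is the climb to that saddle point? For what comes next, energies are gas-phase electronic energy, measured from the two partners' complex. The neural network potential OrbMol v2 supplied geometries and energies. The computation returns a barrier that comes to 1.3 kcal/mol. The barrier counts from one arrangement and conformer of the partners, and a lower one is not ruled out.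

And where does the step finish? For the whole step we have a reaction energy of -42.8 kcal/mol from start to end of the path. The potential was built to copy ωB97M-V in def2-TZVPD.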